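In `C1CC1[N+:8](=[CH2:2])[O-:4].C[C:9](C(F)F)=[O:1]>>C[C@@:9]1(C(F)F)[O:4][N:8](C2CC2)[CH2:2][O:1]1`, the bonds that have to be made and broken are these: C2-O1 and O4-C9 form, while C2-N8 and O1-C9 each drop to a single bond. As drawn, from left to right, this step is a 1,3-dipolar cycloaddition of a nitrone to a carbonyl group. On the left stands the nitrone `[CH2:2]=[N+:8]([O-:4])C1CC1`: N8 carries the formal positive charge, is double-bonded to the methylene carbon C2, and also bears a cyclopropyl group and O4, the atom with the formal negative charge. Its partner is the ketone `C[C:9](=[O:1])C(F)F`, whose carbonyl carbon C9 is double-bonded to O1 and bears a methyl group and a difluoromethyl group. On the right stands a single neutral molecule, `C[C@:9]1(C(F)F)[O:1][CH2:2][N:8](C2CC2)[O:4]1`, with a saturated five-membered ring that runs C9, O4, N8, C2, O1 and back to C9. The formal charges of the nitrone have no counterpart in this drawing: N8 is a neutral nitrogen with three single bonds, to C2, to O4 and to the cyclopropyl group. C2 is a methylene carbon between N8 and O1. C9 bears the two ring oxygens, the methyl group and the difluoromethyl group, four different substituents, and the product is drawn with one configuration at that centre. Only the level of the energy changes: the geometries are those of B3LYP-D3(BJ)/def2-SVP; the energies are electronic, in the gas phase; each reaction energy is taken between the separate, relaxed molecules of the two sides. The reaction energy of this step is -14.9 kcal/mol at B3LYP/def2-SVP, -20.6 kcal/mol at B3LYP-D3(BJ)/def2-SVP; the shift is -5.7 kcal/mol. In this class, with 36 steps counted, the median shift is -6.6 kcal/mol, with eight of ten between -7.4 kcal/mol and -5.2 kcal/mol; among those counted, this step lies inside that span. Given a further step of the class, the class's rule gives its reaction energy at B3LYP-D3(BJ)/def2-SVP as the one at B3LYP/def2-SVP less 6.6 kcal/mol, give or take 1.4 kcal/mol, as far as that span reaches from the median; such a margin covers the move from one level to the other and says nothing of the error left at the second. Worked on this step, -14.9 kcal/mol less 6.6 kcal/mol makes -21.5 kcal/mol, where B3LYP-D3(BJ)/def2-SVP gives -20.6 kcal/mol; the difference, 0.9 kcal/mol, is inside the margin.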